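Student: Where along the path does the hydrogen in `C=NC(=C)C` let go of carbon and take hold of nitrogen, and how high is the climb?

Let us begin with the drawing, `C=[N:5]C(C)=[CH2:3]>>[H]/[C-:3]=C(\C)[NH+:5]=C`. C3 is the terminal methylene carbon of a carbon-carbon double bond. Its partner in that double bond is the central carbon, which carries a methyl group and is singly bonded to N5. N5 in turn is doubly bonded to a methylene end of its own. H3 is one of the hydrogens on C3. C3 and N5 are both attached to the same central carbon, and nothing else links them. In this step C3-H3 breaks and N5-H3 forms. In the product as drawn, `[H]/[C-:3]=C(\C)[NH+:5]=C`, C3 bears a formal negative charge and N5 a formal positive one, and the heavy-atom skeleton is connected as it was.

What would one anticipate from that alone? The forecaster reasoned that H3 would have to pass through a tight four-membered arrangement with C3, the central carbon and N5, and that the partial bonds to hydrogen there should be costly. It reasoned that a charge-separated product with nothing around to stabilise it should lie high above the reactant, so that a very high barrier was to be expected. The forecaster inferred that the transition state should therefore look like the product and come late. It pictured the bond to carbon as largely gone there while the bond to nitrogen would be only partly made, so that the breaking bond would change earlier. The forecaster thought that a single moving hydrogen would leave no room for an intermediate, so that the path should run as one continuous stage.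

Now we walk the path itself. Two conventions come before any value: what follows is electronic energy at B3LYP-D3(BJ)/def2-SVP in the gas phase wherever nothing else is named, with each barrier counted from the minimum at the reactant end of the path, and bond orders are Wiberg bond orders in the IAO basis.

Look at H3 while it still sits close to its carbon, and ask how near nitrogen is: 26% into the stretch of the path in which the bonds change, the electronic energy at B3LYP-D3(BJ)/def2-SVP in the gas phase stands at 41.1 kcal/mol above the minimum at the reactant end of the path; N5-H3 is 1.57 Å long (bond order 0.14), C3-H3 is 1.25 Å long (0.77).

What to watch next is the top of the climb, which the calculation describes as a 65.2 kcal/mol barrier in electronic energy above the minimum at the reactant end of the path at B3LYP-D3(BJ)/def2-SVP in the gas phase. On the same geometries, a second treatment of the energy yields a 68.3 kcal/mol barrier in electronic energy above the minimum at the reactant end of the path at ωB97M-V/def2-TZVP//B3LYP-D3(BJ)/def2-SVP in the gas phase. As to the height, the blind forecast of 68.0 kcal/mol for the barrier in electronic energy above the minimum at the reactant end of the path at B3LYP-D3(BJ)/def2-SVP in the gas phase lies 2.8 kcal/mol over the calculated value.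

The position of the saddle point: the blind forecast that the transition state would be late holds: judged by how far the bond changes have come, the transition state is late.

How do the two bonds share the journey? The forecast that C3-H3 would change before N5-H3 along the path does not hold: along the path C3-H3 and N5-H3 change together.

The forecast that the path would run in one stage holds: along the path the bonds change in one stage.

Finally, go on past the top and look at H3 near the product end, now with an eye on what remains between it and C3: 93% into the stretch of the path in which the bonds change, the electronic energy at B3LYP-D3(BJ)/def2-SVP in the gas phase stands at 61.2 kcal/mol above the minimum at the reactant end of the path; N5-H3 is 1.05 Å long (bond order 0.75), C3-H3 is 1.92 Å long (0.11).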